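Here is the step as drawn: `Clc1cc(Cl)c(cc1)C(=O)N1CC[C@@H](c2ccccc2)[N:7](Cc2n(cnc2)Cc2ccc(C#N)cc2)CC1.[CH3:8][Br:6]>>N#Cc1ccc(Cn2cncc2C[N@@+:7]2([CH3:8])CCN(C(=O)c3ccc(Cl)cc3Cl)CC[C@H]2c2ccccc2)cc1.[Br-:6]`. N7 is a ring nitrogen with three carbons on it: a methylene that links it to the imidazole ring, a ring methylene, and a ring carbon that bears a phenyl group. N7 carries no hydrogen. C8 is a methyl carbon with three hydrogens and Br6 on it. The amide nitrogen in the same ring carries the dichlorobenzoyl group, and the other nitrogen of the imidazole ring carries the benzyl group with its cyano group.

As drawn, the step is an SN2 attack on an alkyl halide by a tertiary amine.

N7-C8 forms and C8-Br6 breaks. Both changing bonds meet at C8. In the product N7 carries four carbons and a positive charge, and Br6 is a bromide ion.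

The open questions are plain. How long are the two bonds at the transition state? How far has each one changed there? Which molecule gives up charge? And what is the barrier?

For the bond that breaks, the optimised structure has C8-Br6 measuring 1.94 Å at the reactant end of the path. Now the two changing bonds together: the calculation places them with N7-C8 at 2.05 Å and C8-Br6 at 2.37 Å in the transition state. The new bond comes out with an N7-C8 length of 1.49 Å at the end of the path.

On how far each bond has changed, charges and Wiberg bond orders are those of GFN2-xTB. In numbers, the computation returns a bond order of 0.30 for N7-C8 at the transition state and a bond order of 0.65 for C8-Br6.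

Which of the two molecules hands over charge? The substrate has given up charge at the transition state, and the bromomethane has taken up charge at the saddle point.

That leaves the height. For the energy, barriers start from the partners' complex, in gas-phase electronic energy, unless noted. The origin of both geometries and energies is OrbMol v2, a neural network potential. For this step the calculation yields a barrier of 26.1 kcal/mol. The path began from one initial conformer. The potential was built to copy ωB97M-V with def2-TZVPD.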